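Look at the drawing and begin with the carbon that carries the group. Every member here is the same reaction with one change, and `COC/[CH:1]=[CH:8]/[CH:4]=[CH2:5].N#C/[CH:9]=[CH:7]/Cl>>COC[C@H:1]1[CH:8]=[CH:4][CH2:5][C@@H:9](C#N)[C@@H:7]1Cl` is a good one to read. In the diene `[CH2:5]=[CH:4]/[CH:8]=[CH:1]/COC` the open chain runs C1, C8, C4, C5, with a double bond between C1 and C8, a second between C4 and C5, and a single bond between C8 and C4. C5 is a bare methylene end, and C1 bears the group that varies. The second reactant, `N#C/[CH:9]=[CH:7]/Cl`, has a double bond between C9 and C7. C9 bears the cyano group and C7 bears a chlorine atom.

What has to happen? C5-C9 forms and C1-C7 forms. C9-C7 drops to a single bond, as do C8-C1 and C5-C4, while C4-C8 rises to a double bond. The product has a ring of six atoms: C1, C8, C4, C5, C9 and C7. In all ten members the reacting atoms form a ring of six atoms at the transition state.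

Where does that leave the groups? The varied group sits directly on a reacting atom, C1. The new bond at C1 goes to C7, the carbon with the chlorine atom, and the cyano group stands on C9, the partner of C5.

Now, what differs from member to member? Only the group on C1, and you can sort the members by the atom that joins it to C1. Fluoro, chloro and bromo put a halogen atom there, as in `[CH2:5]=[CH:4]/[CH:8]=[CH:1]/F`. Methoxy and acetoxy join through oxygen, as you see in `[CH2:5]=[CH:4]/[CH:8]=[CH:1]/OC` and `[CH2:5]=[CH:4]/[CH:8]=[CH:1]/OC(C)=O`. Methyl, ethyl, methoxymethyl and trifluoromethyl join through a carbon with four single bonds, and the trifluoromethyl carbon carries three fluorine atoms. The 2-furyl member stands alone in `[CH2:5]=[CH:4]/[CH:8]=[CH:1]/c1ccco1`: C1 is joined to a carbon of a five-membered ring, and that carbon is bonded to the ring oxygen.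

Two things are open, then. How high are the barriers, and which other quantity changes along with them? Energies need a convention, and it is this: unless something else is named, an energy here is an electronic energy at ωB97M-V/def2-TZVP on geometries from B3LYP-D3(BJ)/def2-SVP in the gas phase, and a barrier is counted from the separated molecules. Each member's transition state is the endo one; the exo paths are not compared here.

Let us pair the members off and read them side by side. The barrier in electronic energy above the separated molecules at ωB97M-V/def2-TZVP//B3LYP-D3(BJ)/def2-SVP in the gas phase for the methoxymethyl member, 18.1 kcal/mol, is lower than that for the methoxy member, 20.7 kcal/mol. Take a second pair. The barrier in electronic energy above the separated molecules at ωB97M-V/def2-TZVP//B3LYP-D3(BJ)/def2-SVP in the gas phase for the methyl member, 19.4 kcal/mol, and that for the 2-furyl member, 19.6 kcal/mol, are about the same. The third pair brings in the acetoxy and trifluoromethyl groups. The barrier in electronic energy above the separated molecules at ωB97M-V/def2-TZVP//B3LYP-D3(BJ)/def2-SVP in the gas phase for the acetoxy member, 20.1 kcal/mol, is lower than that for the trifluoromethyl member, 21.4 kcal/mol. Now two of the halogens. The barrier in electronic energy above the separated molecules at ωB97M-V/def2-TZVP//B3LYP-D3(BJ)/def2-SVP in the gas phase for the bromo member, 20.3 kcal/mol, and that for the chloro member, 20.4 kcal/mol, are about the same. And the final pair. The barrier in electronic energy above the separated molecules at ωB97M-V/def2-TZVP//B3LYP-D3(BJ)/def2-SVP in the gas phase for the ethyl member, 19.1 kcal/mol, is lower than that for the fluoro member, 20.3 kcal/mol. The whole span you have just walked through is a range of 3.3 kcal/mol between the lowest and the highest value of the barrier in electronic energy above the separated molecules at ωB97M-V/def2-TZVP//B3LYP-D3(BJ)/def2-SVP in the gas phase in the series.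

What do the saddle points look like? For that you need a measure of bond change: bond orders are Wiberg bond orders in the IAO basis, at B3LYP-D3(BJ)/def2-SVP. The transition state is early in all ten members. Which new bond has come further? Begin with two members that have a carbon or a halogen on C1: C5-C9 and C1-C7 are about equally far along at the transition state of the chloro member, and C1-C7 and C5-C9 are about equally far along at the transition state of the trifluoromethyl member. Now turn to the ring on C1: C5-C9 stands at 42% of its change in bond order at the transition state of the 2-furyl member, and C1-C7 stands at 33% of its change in bond order. Then take the chain with the oxygen in it: C5-C9 stands at 33% of its change in bond order at the transition state of the methoxymethyl member, and C1-C7 stands at 38% of its change in bond order.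

Next, one further quantity, the reaction energy, in the same pairs as before. The calculation gives a reaction energy of -49.2 kcal/mol in electronic energy between the separate, relaxed molecules of the two sides at ωB97M-V/def2-TZVP//B3LYP-D3(BJ)/def2-SVP in the gas phase for the methoxymethyl member and a reaction energy of -42.2 kcal/mol in electronic energy between the separate, relaxed molecules of the two sides at ωB97M-V/def2-TZVP//B3LYP-D3(BJ)/def2-SVP in the gas phase for the methoxy member. Beside these stand a reaction energy of -47.6 kcal/mol in electronic energy between the separate, relaxed molecules of the two sides at ωB97M-V/def2-TZVP//B3LYP-D3(BJ)/def2-SVP in the gas phase for the methyl member and a reaction energy of -43.4 kcal/mol in electronic energy between the separate, relaxed molecules of the two sides at ωB97M-V/def2-TZVP//B3LYP-D3(BJ)/def2-SVP in the gas phase for the 2-furyl member. For the third pair you get a reaction energy of -46.9 kcal/mol in electronic energy between the separate, relaxed molecules of the two sides at ωB97M-V/def2-TZVP//B3LYP-D3(BJ)/def2-SVP in the gas phase for the acetoxy member and a reaction energy of -46.0 kcal/mol in electronic energy between the separate, relaxed molecules of the two sides at ωB97M-V/def2-TZVP//B3LYP-D3(BJ)/def2-SVP in the gas phase for the trifluoromethyl member. The two halogens show a reaction energy of -47.3 kcal/mol in electronic energy between the separate, relaxed molecules of the two sides at ωB97M-V/def2-TZVP//B3LYP-D3(BJ)/def2-SVP in the gas phase for the bromo member and a reaction energy of -46.4 kcal/mol in electronic energy between the separate, relaxed molecules of the two sides at ωB97M-V/def2-TZVP//B3LYP-D3(BJ)/def2-SVP in the gas phase for the chloro member. Then there are a reaction energy of -47.5 kcal/mol in electronic energy between the separate, relaxed molecules of the two sides at ωB97M-V/def2-TZVP//B3LYP-D3(BJ)/def2-SVP in the gas phase for the ethyl member and a reaction energy of -47.2 kcal/mol in electronic energy between the separate, relaxed molecules of the two sides at ωB97M-V/def2-TZVP//B3LYP-D3(BJ)/def2-SVP in the gas phase for the fluoro member.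

Does the reaction energy go along with the barrier here?

Among the ten members, in sixteen of the seventeen pairs that differ in both, the lower barrier in electronic energy above the separated molecules at ωB97M-V/def2-TZVP//B3LYP-D3(BJ)/def2-SVP in the gas phase goes with the lower reaction energy between the separate, relaxed molecules of the two sides, in the other one with the higher; in three further pairs the barrier differs though the reaction energy does not.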